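In `C=[C:9]1N[CH:7]=[CH:3][C:4]1=[O:2]>>C=[C:9]1N[CH:7]1[CH:3]=[C:4]=[O:2]`, the bond to be made is C9-C7 and the bond to be broken is C4-C9. What changes in this step is this: a carbon-carbon bond forms, a carbon-carbon bond breaks, a carbon-carbon single bond becomes a double bond and a carbon-carbon double bond becomes a single bond; the class of this step holds steps that start from one molecule, taken from two public data sets and computed anew, that share one pattern of such changes with it. Membership goes by the changing bonds and by which of them share an atom, not by what else the molecule bears; the largest member has 10 non-hydrogen atoms.

The reactant is a neutral five-membered ring of four carbons and one nitrogen, closed in the order C9, nitrogen, C7, C3, C4. C9 carries an exocyclic methylene group by a double bond and is joined to the ring nitrogen, which bears a hydrogen. C7 and C3 each bear one hydrogen and are linked by the ring's carbon-carbon double bond, and C7 is the second carbon on the nitrogen. C4 is a ketone carbon: it bears O2 and no hydrogen, and it stands between C3 and C9. In the reactant C9 and C7 are separated by the nitrogen and share no bond.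

C4-C9 is lost and C9-C7 forms. C7-C3 drops to a single bond, and C4-C3 rises to a double bond. The product holds a new three-membered ring of C9, C7 and the nitrogen, an aziridine in which C9 has C7 in place of C4 as its ring neighbour. Beside its hydrogen, C7 now bears a ketene side chain outside the ring: C3 carries one hydrogen, and C4 has double bonds to C3 and O2.

Measured from the minimum at the reactant end of the path, the two barriers share one level, B3LYP-D3(BJ)/def2-SVP, which also gave geometries and harmonic frequencies; the gas counts as ideal, 1 atm, 298.15 K; in this class one molecule passes through the saddle point. To reach a free energy of activation the electronic barrier is corrected for zero-point energy, for thermal enthalpy and, through minus the temperature times its change, for entropy. For this step the calculation gives 93.9 kcal/mol in electronic energy and 90.5 kcal/mol in free energy: its correction is -3.4 kcal/mol. Taken alone the entropy term amounts to -0.4 kcal/mol; with one molecule, translation is kept and rotation nearly so, and what changes is vibration. Counted over 812 of the class's steps, the correction has a median of -2.1 kcal/mol; the middle four fifths reach from -3.8 kcal/mol to -0.1 kcal/mol; the step told here lies inside that range. Taking 2.1 kcal/mol off the electronic barrier of each of these steps gave the one in free energy to within 2.0 kcal/mol in at least four cases in five: the margin to keep. Here: 93.9 kcal/mol less 2.1 kcal/mol leaves 91.8 kcal/mol, against 90.5 kcal/mol computed: 1.3 kcal/mol apart, inside the margin.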